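`CC(=O)[N-:2][N+:1](C)=[CH2:3].CS(=O)(=O)/[CH:9]=[CH:7]/C>>CC(=O)[N:2]1[N:1](C)[CH2:3][C@@H:9](S(C)(=O)=O)[C@@H:7]1C`

`CC(=O)[N-:2][N+:1](C)=[CH2:3].C/[CH:7]=[CH:9]/[N+](=O)[O-]>>CC(=O)[N:2]1[N:1](C)[CH2:3][C@H:9]([N+](=O)[O-])[C@H:7]1C`

The pair shown is made of two reactions of a single class: from left to right as drawn, a 1,3-dipolar cycloaddition of an azomethine imine to an alkene each time.

The methylsulfonyl member and the nitro member have one and the same azomethine imine on the left-hand side: N1 carries a methyl group and a positive formal charge, N2 carries an acetyl group and a negative formal charge, and C3 is a methylene end doubly bonded to N1. Beside this molecule stands, in each reaction, an open-chain alkene with the double bond C9-C7, where C7 bears a methyl group. The right-hand side of each reaction is a single molecule, built on a saturated five-membered ring of N2, N1, C3, C9 and C7. Two bonds form, C3-C9 and N2-C7, and these close the ring. C3-N1 drops to a single bond, as does C9-C7. No link between two atoms is gone, and the formal charges on N1 and N2 are absent from the product. The one group that is changed is the substituent on C9: the methylsulfonyl group, attached through sulfur, in the methylsulfonyl member, and the nitro group, attached through nitrogen, in the nitro member. On both sides of each reaction this group sits directly on C9, an atom whose bonds change. In the product C9 is a ring atom between C3 and C7.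

Neither the kind of energy nor the level changes: each number is an electronic reaction energy at B3LYP-D3(BJ)/def2-SVP; for both members the reaction energy is taken between the separate, relaxed molecules of the two sides, right-hand side less left-hand side; in the solvent model no structure is relaxed again: reactants and products stand as optimised in the gas phase; two reaction energies within 1.0 kcal/mol of each other are too close to call; otherwise the more negative one is named as the lower.

The reaction energies in the gas phase are -50.7 kcal/mol (the methylsulfonyl member) and -46.8 kcal/mol (the nitro member), so that the methylsulfonyl member lies 3.9 kcal/mol lower.

The methylsulfonyl member has a reaction energy of -48.4 kcal/mol in a conductor-like polarizable continuum model of acetonitrile, the nitro member one of -43.2 kcal/mol: the methylsulfonyl member is lower in reaction energy by 5.2 kcal/mol.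

On paper, the nitro member's reaction forwards and the methylsulfonyl member's backwards add up to an exchange, whose energy is the nitro member's reaction energy less the methylsulfonyl member's.

The methylsulfonyl member's reaction energy shifts by +2.3 kcal/mol between the gas phase and the conductor-like model of acetonitrile; the nitro member's shifts by +3.6 kcal/mol: the difference goes from +3.9 kcal/mol to +5.2 kcal/mol, a change of 1.3 kcal/mol.

From 146 reactions of this class 113 pairs were formed and counted: the median sizes are 4.2 kcal/mol for the shift of a reaction energy and 1.0 kcal/mol for the change of a difference; in eight pairs out of ten the change stays at 1.7 kcal/mol or less; ranking is possible in the gas phase for 82 pairs: in the conductor-like model of acetonitrile the ranking comes out the same in 71, opposite in 1, too close to call in 10; this pair was itself counted.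

Given a further pair from this class, no correction is applied: the difference in the gas phase is taken over in the conductor-like model of acetonitrile, and eight times out of ten that misses by 1.7 kcal/mol or less; the ranking is kept in 71 of 82 ranked pairs; single reaction energies are shifted at least twice as much, 4.2 kcal/mol against 1.0 kcal/mol in the median; whether the continuum model is right in itself, these counts do not say.

This pair: a change of 1.3 kcal/mol in the difference, within the 1.7 kcal/mol that covers eight pairs in ten; the ranking is the same both times: the methylsulfonyl member lies lower in the gas phase and in the conductor-like model of acetonitrile.

How often such an estimate holds was counted on some computed cases of the class; for further cases it may hold less often.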